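`COc1cccc([C:1]2=[C:8](C#N)[C@H:3]3O[C@@H:7]2[CH:9]=[CH:4]3)c1`

C1 carries a meta-methoxyphenyl group and C8 a cyano group in the step drawn as `COc1cccc([C:1]2=[C:8](C#N)[C@H:3]3O[C@@H:7]2[CH:9]=[CH:4]3)c1>>COc1cccc([C:1]#[C:8]C#N)c1.o1[cH:3][cH:4][cH:9][cH:7]1`. The step drawn here, read from left to right, is a retro-Diels-Alder loss of an alkyne from a 7-oxanorbornadiene to a furan.

What is the molecule on the left? It is a bicycle with two bridgehead carbons, C3 and C7. Each bridgehead carries one hydrogen and the bridging oxygen. Two carbon bridges also run between them. One is the double bond C1-C8, with C8 bonded to C3 and C1 bonded to C7; neither C1 nor C8 carries a hydrogen. The other bridge is made of C4 and C9, joined by a double bond, with one hydrogen on each; C4 is bonded to C3, and C9 to C7.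

What stands on the right? There are two molecules. One is the alkyne, with C1 and C8 as its two ends, each still carrying its group. The other is furan, a five-membered ring of one oxygen and four carbons. Its ring runs from the oxygen through C3, C4, C9 and C7 and back to the oxygen.

Which bonds are gone? C3-C8 breaks and C7-C1 breaks, which parts the substituted carbon bridge from the bridgeheads.

Which bonds are new? No two atoms that are apart on the left are bonded on the right. The new bonds of the drawing are bonds of higher order between atoms already joined. C1-C8 is triple in the alkyne. In the furan as drawn with alternating bonds, C3-C4 rises to a double bond and C9-C7 rises to a double bond, while C4-C9 drops to a single bond.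

Electronic energies in the gas phase are used throughout; reaction energies are differences between the separate, relaxed molecules of the two sides; one set of geometries, optimised at B3LYP-D3(BJ)/def2-SVP, serves both levels. This step's reaction energy is 14.4 kcal/mol at B3LYP-D3(BJ)/def2-SVP and 10.5 kcal/mol at B3LYP-D3(BJ)/def2-TZVP; the shift is -3.9 kcal/mol. Among the 242 steps counted for this class, the same change of level shifts the reaction energy by -4.5 kcal/mol in the median, by -6.1 kcal/mol to -3.8 kcal/mol in eight of ten; this step is among those counted and lies inside that span. As to a further step of the class, its reaction energy at B3LYP-D3(BJ)/def2-SVP less 4.5 kcal/mol stands for the one at B3LYP-D3(BJ)/def2-TZVP, with a margin of 1.6 kcal/mol (how far the span above reaches from its median); the margin tells how well the one level can stand in for the other in this class, not how accurate either is. On this step: 14.4 kcal/mol less 4.5 kcal/mol gives 9.9 kcal/mol; the calculation at B3LYP-D3(BJ)/def2-TZVP has 10.5 kcal/mol; 0.6 kcal/mol apart, inside the margin. On the same geometries the more reliable ωB97M-V/def2-TZVP gives this step a reaction energy of +18.6 kcal/mol.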